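Let us start with what is drawn. In `C1CO[B:5]([CH2:2][CH:1]=[CH2:7])O1` the boron B5 sits in a five-membered ring between two oxygens and carries an allyl chain: the methylene C2, then C1, then the terminal methylene C7. In `FC(F)(F)[CH:9]=[O:3]` the carbonyl carbon C9 bears one hydrogen and the trifluoromethyl group, and O3 is its oxygen. To reach `FC(F)(F)[C@H:9]([CH2:7][CH:1]=[CH2:2])[O:3][B:5]1OCCO1`, C7-C9 forms and B5-O3 forms, while C2-B5 breaks. C1-C2 rises to a double bond, C7-C1 drops to a single bond, and O3-C9 drops to a single bond. At the saddle point the reacting atoms make a ring of six atoms, a chair.

What would one say with no number in hand? The forecaster reasoned that the two ring oxygens dampen the acidity of boron somewhat, but that the small ring should leave room for O3 to coordinate. It reasoned that the trifluoromethyl group makes C9 a much stronger electrophile than in an ordinary aldehyde. The forecaster argued that the hydrogen on the other side of C9 would cost next to nothing on approach. The barrier was therefore expected to be low. For the reaction energy, the forecaster thought that a carbon-boron bond and a carbonyl pi bond would be traded for a strong boron-oxygen bond and a carbon-carbon sigma bond, with the alkene pi bond only relocated. The step was expected to be markedly downhill.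

Now we need a convention: energies are given in electronic energy at ωB97M-V/def2-TZVP//B3LYP-D3(BJ)/def2-SVP in the gas phase, unless something else is named, and a barrier is counted from the separated molecules. For this chair saddle point we write on the board a barrier in electronic energy above the separated molecules at ωB97M-V/def2-TZVP//B3LYP-D3(BJ)/def2-SVP in the gas phase that comes to 3.0 kcal/mol. On the height of the step, the blind forecast of 8.0 kcal/mol for the barrier in electronic energy above the separated molecules at ωB97M-V/def2-TZVP//B3LYP-D3(BJ)/def2-SVP in the gas phase was 5.0 kcal/mol too high. Across the whole step the calculation finds a reaction energy of -51.1 kcal/mol in electronic energy between the separate, relaxed molecules of the two sides at ωB97M-V/def2-TZVP//B3LYP-D3(BJ)/def2-SVP in the gas phase. The blind forecast of -34.0 kcal/mol for the reaction energy in electronic energy between the separate, relaxed molecules of the two sides at ωB97M-V/def2-TZVP//B3LYP-D3(BJ)/def2-SVP in the gas phase was 17.1 kcal/mol too high.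

The same saddle point carries other numbers as we change the kind of energy. With vibrations at their zero point we have a barrier in electronic energy with zero-point energy above the separated molecules at ωB97M-V/def2-TZVP//B3LYP-D3(BJ)/def2-SVP in the gas phase that comes to 4.8 kcal/mol. Next comes a barrier in enthalpy above the separated molecules at ωB97M-V/def2-TZVP//B3LYP-D3(BJ)/def2-SVP in the gas phase that comes to 3.7 kcal/mol. The free energy is a different matter: going from electronic energy to free energy (harmonic, 1 atm) at B3LYP-D3(BJ)/def2-SVP in the gas phase raises the barrier, counted from the separated molecules, by 17.6 kcal/mol. That leaves us with a barrier in free energy (harmonic, 1 atm) above the separated molecules at ωB97M-V/def2-TZVP//B3LYP-D3(BJ)/def2-SVP in the gas phase that comes to 20.6 kcal/mol. The treatment of low modes after Grimme lets each vibration's entropy lie between that of a harmonic oscillator and that of a free rotor, closer to the rotor the softer the vibration, while zero-point energy and enthalpy stay harmonic. Treated that way, we get a barrier in free energy (low modes after Grimme, 1 atm) above the separated molecules at ωB97M-V/def2-TZVP//B3LYP-D3(BJ)/def2-SVP in the gas phase that comes to 19.9 kcal/mol. Changing the standard state on the harmonic number, we have a barrier in free energy (harmonic, 1 M) above the separated molecules at ωB97M-V/def2-TZVP//B3LYP-D3(BJ)/def2-SVP in the gas phase that comes to 18.8 kcal/mol, and with both changes a barrier in free energy (low modes after Grimme, 1 M) above the separated molecules at ωB97M-V/def2-TZVP//B3LYP-D3(BJ)/def2-SVP in the gas phase that comes to 18.0 kcal/mol.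

Then the level, on unchanged geometries: the barrier in electronic energy above the separated molecules in the gas phase, always with the saddle point and the minima on both sides as optimised at B3LYP-D3(BJ)/def2-SVP, comes to -2.6 kcal/mol at B3LYP-D3(BJ)/def2-SVP, 1.5 kcal/mol at M06-2X/6-311+G(d,p), 2.0 kcal/mol at M06-2X/def2-TZVP, 0.4 kcal/mol at ωB97X-D/def2-SVP and 3.0 kcal/mol at ωB97M-V/def2-TZVP. Against the geometry's own level, set against B3LYP-D3(BJ)/def2-SVP, ωB97X-D/def2-SVP//B3LYP-D3(BJ)/def2-SVP raises the barrier, counted from the separated molecules, by 3.0 kcal/mol, both in electronic energy in the gas phase. Likewise, set against B3LYP-D3(BJ)/def2-SVP, M06-2X/6-311+G(d,p)//B3LYP-D3(BJ)/def2-SVP raises the barrier, counted from the separated molecules, by 4.1 kcal/mol, both in electronic energy in the gas phase, and set against B3LYP-D3(BJ)/def2-SVP, M06-2X/def2-TZVP//B3LYP-D3(BJ)/def2-SVP raises the barrier, counted from the separated molecules, by 4.6 kcal/mol, both in electronic energy in the gas phase.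

The medium comes at the end. For toluene, going from the gas phase to the SMD (solvation model based on density) continuum model of toluene at B3LYP-D3(BJ)/def2-SVP, in electronic energy, moves the barrier, counted from the separated molecules, by 0.9 kcal/mol, which counts as about the same. For acetonitrile, going from the gas phase to the SMD (solvation model based on density) continuum model of acetonitrile at B3LYP-D3(BJ)/def2-SVP, in electronic energy, raises the barrier, counted from the separated molecules, by 1.6 kcal/mol.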